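Start with the atoms that react and what sits on them. In the diazo compound `COC(=O)[CH:9]=[N+:7]=[N-:3]`, C9 carries one hydrogen and a methyl ester group, and C9 is bonded to N7, which is bonded in turn to N3. N7 bears a positive formal charge and N3 a negative one. In `CC(C)N(C)[C:2]#[N:4]`, C2 stands in a triple bond to N4. On its other side, C2 carries a nitrogen that bears a methyl group and an isopropyl group, and N4 carries nothing further. The reaction as drawn is `COC(=O)[CH:9]=[N+:7]=[N-:3].CC(C)N(C)[C:2]#[N:4]>>COC(=O)[C@H:9]1[N:7]=[N:3][N:4]=[C:2]1N(C)C(C)C`.

As drawn, from left to right, this step is a 1,3-dipolar cycloaddition of a diazo compound to a cyano group.

Reading across the arrow, two bonds form: C9-C2 and N3-N4. The molecule on the right holds a ring of five atoms, three nitrogens and two carbons. C9 keeps its hydrogen and the ester group, and C2 keeps the nitrogen with its methyl and isopropyl groups. C9-N7 drops to a single bond, and C2-N4 is drawn double on the right. In the transition state the reacting atoms form a ring of five atoms, and the form is s-trans: the carbonyl group on C9 has its oxygen on the side of its bond to C9 away from the double bond C9-N7.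

Now to the path. Bond orders are Wiberg bond orders in the IAO basis. What follows is electronic energy at B3LYP-D3(BJ)/def2-SVP in the gas phase, with each barrier counted from the complex of the two partners, wherever nothing else is named. What lengths, bond orders and energy does the path show for C9-C2 and N3-N4 on the way up to the transition state? The point at 27% of the stretch of the path in which the bonds change has an electronic energy at B3LYP-D3(BJ)/def2-SVP in the gas phase of 27.2 kcal/mol above the complex of the two partners, with 2.25 Å for C9-C2 (bond order 0.23), 2.25 Å for N3-N4 (0.18).

Where does the transition state lie, and how high does it stand? The transition state is reached at 41% of the stretch of the path in which the bonds change. The climb to it is a barrier that comes to 29.5 kcal/mol above the complex of the two partners, in electronic energy at B3LYP-D3(BJ)/def2-SVP in the gas phase. Beside it stands a barrier that comes to 32.0 kcal/mol above the complex of the two partners, in electronic energy at ωB97M-V/def2-TZVP//B3LYP-D3(BJ)/def2-SVP in the gas phase.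

Is it early or late by the two forming bonds? Early or late is judged here by the bond orders: on average the two forming bonds have come 36% of their way at the transition state (early under 40%, late over 60%), which makes it early; the place on the way, in per cent of the stretch, is a second measure. The path has a single stage.

What lengths and bond orders do C9-C2 and N3-N4 have on the far side of the transition state? The point at 50% of the stretch of the path in which the bonds change has an electronic energy at B3LYP-D3(BJ)/def2-SVP in the gas phase of 27.9 kcal/mol above the complex of the two partners, with 1.94 Å for C9-C2 (bond order 0.56), 2.05 Å for N3-N4 (0.47). The path goes on beyond the point at 50% of that stretch: the energy there is still 34.5 kcal/mol above the minimum at the product end of the path. The calculation gives a reaction energy of -6.6 kcal/mol between the minima at the two ends of the path, in electronic energy at B3LYP-D3(BJ)/def2-SVP in the gas phase.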